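Start with what sits on the reacting atoms in `C[C:7]#[N+:2][CH2-:5].COc1cccc([C:6]#[C:3]C)c1>>COc1cccc([C:6]2=[C:3](C)[CH2:5][N:2]=[C:7]2C)c1`. C6 and C3 are the two alkyne carbons: C6 carries the methoxyphenyl ring and C3 carries a methyl group. In the other molecule N2 stands between C5 and C7. C5 is a plain methylene end, and C7 carries a methyl group. The second reaction, `[CH:7]#[N+:2][CH2-:5].COc1cccc([C:6]#[C:3]C)c1>>COc1cccc([C:6]2=[C:3](C)[CH2:5][N:2]=[CH:7]2)c1`, is drawn the same way with one change: C7 carries hydrogen. The changed group sits directly on an atom that gains a bond. Two bonds form, C7-C6 and C5-C3. Each product holds a five-membered ring with one nitrogen in it.

From the structures alone, one would expect the chain through N2 to have to bend for both of its ends to reach the alkyne. The forecaster reasoned that a methyl group on C7 would make this bending cost a little more. It expected that methyl group to have to pass the aryl ring on C6 as the new bond formed. That contact would be absent with hydrogen on C7. The forecaster judged that the electronic push of the methyl group would be small against this. The forecaster concluded that the hydrogen member should have the lower barrier and guessed a size for the gap.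

Unless something else is named, an energy here is an electronic energy at ωB97M-V/def2-TZVP on geometries from B3LYP-D3(BJ)/def2-SVP in the gas phase, and a barrier is counted from the separated molecules. On the direction of the effect, the blind forecast that the hydrogen member would have the lower barrier does not hold: the barrier in electronic energy above the separated molecules at ωB97M-V/def2-TZVP//B3LYP-D3(BJ)/def2-SVP in the gas phase for the hydrogen member, 12.0 kcal/mol, is higher than that for the methyl member, 9.2 kcal/mol. In the calculation, the barrier in electronic energy above the separated molecules at ωB97M-V/def2-TZVP//B3LYP-D3(BJ)/def2-SVP in the gas phase of the methyl member lies 2.8 kcal/mol below that of the hydrogen member. The blind forecast of 2.0 kcal/mol for the gap by which the hydrogen member would lie below the other, both barriers taken in electronic energy above the separated molecules at ωB97M-V/def2-TZVP//B3LYP-D3(BJ)/def2-SVP in the gas phase, came out 4.8 kcal/mol too large. A second pair of barriers is worth a look: the barrier in electronic energy above the separated molecules at B3LYP-D3(BJ)/def2-SVP in the gas phase for the hydrogen member, 10.0 kcal/mol, is higher than that for the methyl member, 6.5 kcal/mol.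

Next, where the step ends. The reaction energy in electronic energy between the separate, relaxed molecules of the two sides at ωB97M-V/def2-TZVP//B3LYP-D3(BJ)/def2-SVP in the gas phase for the methyl member, -95.1 kcal/mol, is lower than that for the hydrogen member, -93.4 kcal/mol.

Then the transition states. Bond orders are Wiberg bond orders in the IAO basis and charges are IAO charges, at B3LYP-D3(BJ)/def2-SVP. The transition state is early in both members. The changed group stands on C7. The bond to ask about is C7-C6, and its partner is C5-C3. How far have these two bonds come in each member? The two members are about the same in the share of its change in bond order that C7-C6 has made, the share of its change in bond order that C5-C3 has made and the charge on C3, all at the transition state.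

The charges on the other reacting carbons are worth setting side by side. On C7, the carbon that carries the changed group, the charge on C7 at the transition state of the hydrogen member, -0.11 e, is more negative than that at the transition state of the methyl member, 0.09 e. The hydrogen member shows C6 with a charge of -0.07 e at the transition state of the hydrogen member, and the methyl member shows C6 with a charge of -0.09 e at the transition state of the methyl member. At the methylene end, the charge on C5 at the transition state of the methyl member, -0.28 e, is more negative than that at the transition state of the hydrogen member, -0.23 e.

Does the charge on C5 go along with the barrier here?

In this pair the lower barrier in electronic energy above the separated molecules at ωB97M-V/def2-TZVP//B3LYP-D3(BJ)/def2-SVP in the gas phase goes with the more negative charge on C5 at the transition state.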